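In `[CH2:4]=[NH+:6][CH2-:7].c1coc([C:3]#[CH:8])n1>>c1coc([C:3]2=[CH:8][CH2:4][NH:6][CH2:7]2)n1`, an oxazole ring sits on the alkyne carbon C3, and the neighbouring alkyne carbon C8 carries one hydrogen, while C4 and C7 of the other molecule are methylene ends on either side of N6. The step drawn here, read from left to right, is a 1,3-dipolar cycloaddition of an azomethine ylide to an alkyne. The ylide `[CH2:4]=[NH+:6][CH2-:7]` is an open three-atom chain: N6 bears one hydrogen and a formal positive charge, C4 is double-bonded to N6, and C7 bears a formal negative charge. The alkyne `[CH:8]#[C:3]c1ncco1` joins its triple bond to the oxazole at the ring carbon that stands between the ring oxygen and the ring nitrogen. On the product side, `[CH:8]1=[C:3](c2ncco2)[CH2:7][NH:6][CH2:4]1` has a five-membered ring of four carbons and one nitrogen, and it carries no formal charges. Two bonds are new: C4-C8 forms between a methylene end and the hydrogen-bearing alkyne carbon, and C7-C3 forms between the other methylene end and the carbon with the oxazole. No bond is gone outright. C4-N6 drops to a single bond. The triple bond between C3 and C8 is drawn double in the product, and the oxazole stands on that ring double bond at C3. The comparison is of electronic energies in the gas phase; both levels are run on one set of geometries, from B3LYP-D3(BJ)/def2-SVP; each reaction energy is taken between the separate, relaxed molecules of the two sides. From B3LYP-D3(BJ)/def2-SVP to ωB97M-V/def2-TZVP this step's reaction energy goes from -89.4 kcal/mol to -94.0 kcal/mol: a shift of -4.6 kcal/mol. Over 482 counted steps of this class, the shift has a median of -3.8 kcal/mol, eight of ten from -5.5 kcal/mol to -1.4 kcal/mol; this step, one of those counted, lies inside that span. For a further step of this class, take 3.8 kcal/mol off the value at B3LYP-D3(BJ)/def2-SVP, and the result estimates that step's reaction energy at ωB97M-V/def2-TZVP; 2.4 kcal/mol is the margin, as far as that span reaches from the median; it is the shift's spread that the margin measures: how near either level comes to the true value is another matter. This step by the rule: -89.4 kcal/mol less 3.8 kcal/mol comes to -93.2 kcal/mol; the value computed at ωB97M-V/def2-TZVP is -94.0 kcal/mol; the difference, 0.8 kcal/mol, is inside the margin.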